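`COC(=O)c1ccc([S@:3]([CH2:7][CH:5]=[CH2:2])=[O:1])cc1`

I begin with what is drawn. S3 carries an aryl ring with a para ester group, the oxygen O1, and an allyl chain attached through C7. C7 is bonded to C5, and C5 is double-bonded to the terminal carbon C2. The step as drawn is `COC(=O)c1ccc([S@:3]([CH2:7][CH:5]=[CH2:2])=[O:1])cc1>>COC(=O)c1ccc([S:3][O:1][CH2:2][CH:5]=[CH2:7])cc1`. I read the changes from the two sides. C2-O1 forms and C7-S3 breaks. C5-C7 rises to a double bond, C2-C5 drops to a single bond, and S3-O1 drops to a single bond. At the transition state the reacting atoms form a ring of five atoms. The step drawn here, read from left to right, is a [2,3]-sigmatropic rearrangement of an allylic sulfoxide or selenoxide (the Mislow-Evans type).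

Now the forecaster's view. The forecaster reasoned that the sulfoxide was the more stable isomer. The forecaster argued that the new carbon-oxygen bond would help but would not repay the loss of the strong sulfinyl bond. The forecaster concluded that the step would run uphill by a moderate amount. It reasoned that the para ester group would push both numbers slightly upward. It judged that a shift of this kind should be thermally accessible at modest temperatures.

I need a convention before any energy: energies are given in electronic energy at ωB97M-V/def2-TZVP//B3LYP-D3(BJ)/def2-SVP in the gas phase, unless something else is named, and a barrier is counted from the reactant at its lowest located minimum. The calculation gives a barrier in electronic energy above the reactant at its lowest located minimum at ωB97M-V/def2-TZVP//B3LYP-D3(BJ)/def2-SVP in the gas phase that comes to 23.9 kcal/mol. On the height of the saddle point, the blind forecast of 23.0 kcal/mol for the barrier in electronic energy above the reactant at its lowest located minimum at ωB97M-V/def2-TZVP//B3LYP-D3(BJ)/def2-SVP in the gas phase came out 0.9 kcal/mol too low, which counts as a hit.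

I go through the kinds of energy one at a time. With zero-point energy I get a barrier in electronic energy with zero-point energy above the reactant at its lowest located minimum at ωB97M-V/def2-TZVP//B3LYP-D3(BJ)/def2-SVP in the gas phase that comes to 23.4 kcal/mol. Enthalpy brings a barrier in enthalpy above the reactant at its lowest located minimum at ωB97M-V/def2-TZVP//B3LYP-D3(BJ)/def2-SVP in the gas phase that comes to 22.9 kcal/mol. For the harmonic free energy I write down a barrier in free energy (harmonic, 1 atm) above the reactant at its lowest located minimum at ωB97M-V/def2-TZVP//B3LYP-D3(BJ)/def2-SVP in the gas phase that comes to 24.5 kcal/mol. With the low modes treated after Grimme, I reach a barrier in free energy (low modes after Grimme, 1 atm) above the reactant at its lowest located minimum at ωB97M-V/def2-TZVP//B3LYP-D3(BJ)/def2-SVP in the gas phase that comes to 24.0 kcal/mol.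

The standard state of a free energy for a dissolved species is the reference concentration at which every species is counted. On the molar scale, the harmonic treatment gives a barrier in free energy (harmonic, 1 M) above the reactant at its lowest located minimum at ωB97M-V/def2-TZVP//B3LYP-D3(BJ)/def2-SVP in the gas phase that comes to 24.5 kcal/mol. The Grimme treatment on that scale gives a barrier in free energy (low modes after Grimme, 1 M) above the reactant at its lowest located minimum at ωB97M-V/def2-TZVP//B3LYP-D3(BJ)/def2-SVP in the gas phase that comes to 24.0 kcal/mol.

Next I settle the zero of the count. The reactant is a single molecule. The minimum at the reactant end of the path is a starting point of its own, and from it I read a barrier in electronic energy above the minimum at the reactant end of the path at ωB97M-V/def2-TZVP//B3LYP-D3(BJ)/def2-SVP in the gas phase that comes to 23.2 kcal/mol.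

Last comes where the step leads. The computed result is a reaction energy of 0.0 kcal/mol in electronic energy between the separate, relaxed molecules of the two sides at ωB97M-V/def2-TZVP//B3LYP-D3(BJ)/def2-SVP in the gas phase. The blind forecast of 8.0 kcal/mol for the reaction energy in electronic energy between the separate, relaxed molecules of the two sides at ωB97M-V/def2-TZVP//B3LYP-D3(BJ)/def2-SVP in the gas phase came out 8.0 kcal/mol too high. The path gives a reaction energy of -0.7 kcal/mol in electronic energy between the minima at the two ends of the path at ωB97M-V/def2-TZVP//B3LYP-D3(BJ)/def2-SVP in the gas phase. I also note a reaction energy of -10.7 kcal/mol in electronic energy between the minima at the two ends of the path at B3LYP-D3(BJ)/def2-SVP in the gas phase. In solution an allylic sulfoxide is as a rule more stable than its sulfenate, so that rearrangement usually runs slightly uphill.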